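Let's begin with what our forecaster could see, and what it could not. The forecaster saw two molecules, the bonds that change and the question being asked. It had no calculated energy, length or bond order to lean on. You start from the same place, so look at the step as drawn: `FC(F)(F)[C:8]([CH:4]=[CH2:6])=[CH2:3].Brc1ccc(C[CH:2]=[O:5])cc1>>FC(F)(F)[C:8]1=[CH:4][CH2:6][O:5][C@H:2](Cc2ccc(Br)cc2)[CH2:3]1`.

The step drawn here, read from left to right, is a hetero-Diels-Alder reaction of a diene with a heterodienophile.

Partner A is `[CH2:6]=[CH:4][C:8](=[CH2:3])C(F)(F)F`, which bears C3, C4, C6 and C8, and partner B is `[O:5]=[CH:2]Cc1ccc(Br)cc1`, which bears C2 and O5.

Read the drawing with me. What does each atom carry? C8 bears the trifluoromethyl group and stands between C3 and C4, and C4 leads on to C6, so C3 and C6 are the two methylene ends of partner A. In partner B, C2 is the carbonyl carbon, O5 is its oxygen, and C2 keeps its bromine-bearing benzyl group. Two bonds form, C3-C2 and C6-O5, and a six-membered ring closes. In the drawn product C8-C4 rises to a double bond, while C3-C8, C4-C6 and C2-O5 each drop to a single bond.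

So what would somebody make of this with structures alone? The forecaster reasoned that the electronic pairing would be poor. It thought the trifluoromethyl group would pull down the occupied frontier orbital of the diene. The forecaster assumed that the aldehyde would be neither a strong acceptor nor a strong donor. It argued that nothing around the aldehyde would polarise the carbonyl. The forecaster reasoned that a carbonyl would be a reluctant partner because its pi bond would be strong. Joining two molecules should cost a large amount of entropy on top of that. The forecaster concluded that the barrier would be high.

And the two new bonds? The forecaster reasoned that C3-C2 would be the more developed one because the electrophilic carbonyl carbon would meet the diene terminus there. It expected C6-O5 to stay clearly longer at the saddle point. The forecaster judged that one developed bond, one long bond and a modestly stabilised product would put the transition state in the middle of the path.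

Now we leave the forecast and turn to the calculation. What follows is free energy (low modes after Grimme, 1 atm) at ωB97M-V/def2-TZVP on geometries from B3LYP-D3(BJ)/def2-SVP in the gas phase, with each barrier counted from the separated molecules, wherever nothing else is named.

Where do the two ends of the path lie? The step comes with a reaction energy that comes to -11.8 kcal/mol between the separate, relaxed molecules of the two sides, in free energy (low modes after Grimme, 1 atm) at ωB97M-V/def2-TZVP//B3LYP-D3(BJ)/def2-SVP in the gas phase.

How high is the climb between them? On the geometries optimised at B3LYP-D3(BJ)/def2-SVP, the saddle point's and those of the minima on both sides, the barrier in free energy (low modes after Grimme, 1 atm) above the separated molecules in the gas phase comes to 33.9 kcal/mol at B3LYP-D3(BJ)/def2-SVP, 38.0 kcal/mol at B3LYP-D3(BJ)/def2-TZVP, 40.8 kcal/mol at M06-2X/def2-TZVP, 41.2 kcal/mol at ωB97X-D/def2-TZVP and 40.4 kcal/mol at ωB97M-V/def2-TZVP. The blind forecast of 34.0 kcal/mol for the barrier in free energy (low modes after Grimme, 1 atm) above the separated molecules at ωB97M-V/def2-TZVP//B3LYP-D3(BJ)/def2-SVP in the gas phase lies 6.4 kcal/mol under the calculated value.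

What does a surrounding continuum do to that barrier? Going from the gas phase to the SMD (solvation model based on density) continuum model of toluene at B3LYP-D3(BJ)/def2-SVP, in electronic energy, raises the barrier, counted from the separated molecules, by 1.3 kcal/mol. Going from the gas phase to the SMD (solvation model based on density) continuum model of acetonitrile at B3LYP-D3(BJ)/def2-SVP, in electronic energy, raises the barrier, counted from the separated molecules, by 2.3 kcal/mol.

Next, the route itself. The path runs in one stage. On this exo path the reacting atoms form a ring of six atoms.

Take the carbon-carbon contact in that ring. The optimised saddle point has C3-C2 measuring 2.07 Å at the transition state. The forecast of 2.05 Å for C3-C2 is 0.02 Å shorter than the calculated value and counts as a hit.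

And the contact to oxygen? The same structure has C6-O5 measuring 2.04 Å. The forecast of 2.35 Å for C6-O5 is 0.31 Å longer than the calculated value.

For scale, the ring at the end of the path has C3-C2 measuring 1.53 Å at the product end of the path and C6-O5 measuring 1.41 Å.

Lengths are one gauge, and bond orders are the next. Bond orders are Wiberg bond orders in the IAO basis and charges are IAO charges, at B3LYP-D3(BJ)/def2-SVP. The two forming bonds come in at a C3-C2 bond order of 0.45 at the transition state and a C6-O5 bond order of 0.35. Inside partner A you find a C8-C4 bond order of 1.38, a C3-C8 bond order of 1.41 and a C4-C6 bond order of 1.47. On partner B there is a C2-O5 bond order of 1.46.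

Where does the charge go? Partner A has given up 0.17 e of charge at the transition state, and partner B has taken up 0.17 e of charge at the transition state.

Now put the forming bonds on a common scale. C3-C2 has made 45% of its change in bond order at the transition state, and C6-O5 has made 36% of its change in bond order. On average the two forming bonds stand at 40% of their change in bond order. The calculation also assigns the saddle point a synchronicity of 0.89 at the transition state.

So where on the path does the saddle point stand? The blind forecast that the transition state would be central holds: the saddle point is central.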